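The 4-pyridyl member is drawn as `c1cc([C:1]([CH:10]=[C:5]=[O:9])=[O:3])ccn1.C[C:7]#[CH:8]>>C[c:7]1[c:5](=[O:9])[cH:10][c:1](-c2ccncc2)[o:3][cH:8]1`, and the fluoro member as `F[C:1]([CH:10]=[C:5]=[O:9])=[O:3].C[C:7]#[CH:8]>>C[c:7]1[c:5](=[O:9])[cH:10][c:1](F)[o:3][cH:8]1`. As drawn, from left to right, either reaction is a [4+2] cycloaddition of an alpha-oxoketene with an alkyne to a 4H-pyran-4-one.

What stays the same in both reactions is the alkyne, propyne, and the reacting frame of the alpha-oxoketene. In propyne, C7 carries the methyl group and is triply bonded to the terminal carbon C8, which carries a hydrogen. In the alpha-oxoketene, the carbonyl carbon C1 is double-bonded to O3 and singly bonded to C10. C10 carries a hydrogen and is double-bonded to the ketene carbon C5, which is in turn double-bonded to O9. In both members two bonds form, O3-C8 and C5-C7, and none breaks. O3-C1 drops to a single bond, C10-C5 drops to a single bond, C1-C10 rises to a double bond, and C8-C7 drops to a double bond. The one group that is changed stands on C1: the 4-pyridyl member has a pyridine ring there, attached through the ring carbon opposite its nitrogen, and the fluoro member has a fluorine atom. C1 forms neither new bond; it is the direct neighbour of O3, which forms O3-C8. Each product is a pyranone ring of six atoms, one oxygen and five carbons. In it, O3 links C1 and C8, C5 bears O9 as a carbonyl oxygen, and C7 bears the methyl group.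

The zero of both barriers is the separated molecules; a gap is called only where it is larger than 1.0 kcal/mol; the level B3LYP-D3(BJ)/def2-SVP and the gas phase hold for every barrier here; the geometries come from B3LYP-D3(BJ)/def2-SVP for both kinds of energy, the harmonic frequencies from the same level; for the free energies every molecule counts as an ideal gas at 1 atm and 298.15 K; the free energy, unlike the electronic energy, counts that two separate molecules give up free motion to reach one saddle point. In electronic energy, the 4-pyridyl member has a barrier of 16.0 kcal/mol and the fluoro member one of 17.5 kcal/mol, a gap of 1.5 kcal/mol with the 4-pyridyl member as the lower. For the 4-pyridyl member the barrier in free energy is 28.8 kcal/mol, for the fluoro member it is 29.5 kcal/mol; at 0.7 kcal/mol apart the two are too close to call. Between electronic energy and free energy the two barriers move by +12.8 kcal/mol (the 4-pyridyl member) and +12.0 kcal/mol (the fluoro member): the gap (the fluoro member's barrier less the 4-pyridyl member's) goes from +1.5 kcal/mol to +0.7 kcal/mol and so moves by 0.8 kcal/mol. Across 299 counted pairs of 216 reactions in this class, 12.7 kcal/mol is the median size of a barrier's move and 0.5 kcal/mol that of a gap's; eight of ten gaps move by 0.8 kcal/mol or less; the order that is called in electronic energy, in 196 pairs, stands in free energy in 170, is turned round in none and is too close to call in 26; the count holds this pair too. Should a further pair of this class come up, the gap in free energy is usually found within 0.8 kcal/mol of the gap in electronic energy; a barrier by itself moves by 12.7 kcal/mol in the median, at least twice as far as a gap (0.5 kcal/mol); the 0.8 kcal/mol comes from the spread of the gaps' moves and holds nothing of the error of the harmonic treatment. With 0.8 kcal/mol, the move of this pair's gap lies within the 0.8 kcal/mol that eight of ten keep; the 4-pyridyl member has the lower barrier in electronic energy; in free energy the two are too close to call.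

How often such an estimate holds was counted on some computed cases of the class; for further cases it may hold less often.

On the same geometries the more reliable ωB97M-V/def2-TZVP gives electronic barriers of 24.2 kcal/mol for the 4-pyridyl member and 25.7 kcal/mol for the fluoro member.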